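The bonds to make and break carry their atom labels in this drawing: `[BH3-:4][NH3+:5].CCC[N:2]=[C:9](C)C>>[BH2:4][NH2:5].CCC[NH:2][CH:9](C)C`.

The step drawn here, read from left to right, is a transfer of two hydrogens from an amine borane to an imine.

Two bonds break, H5-N5 and B4-H4, and two form, H5-N2 and H4-C9: H5 passes from N5 to N2, and H4 passes from B4 to C9. In `[BH3-:4][NH3+:5]`, B4 bears three hydrogens and a formal negative charge, and N5 bears three hydrogens and a formal positive charge. In `[BH2:4][NH2:5]`, each of these atoms bears two hydrogens and no formal charge. In `CCC[N:2]=[C:9](C)C`, N2 carries a straight propyl chain and C9 carries two methyl groups. C9-N2 drops to a single bond. In `CCC[NH:2][CH:9](C)C`, N2 has the former H5 as its third neighbour, beside C9 and the propyl chain, and C9 has four neighbours: N2, the former H4 and the two methyl carbons.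

Each barrier stands above the separated molecules; nothing was optimised in a solvent model: the gas-phase geometries are kept, and the energy in such a model is computed on them as they are; the barriers told here are electronic energies, all at B3LYP-D3(BJ)/def2-SVP. For this step a barrier of 3.8 kcal/mol in the gas phase stands beside one of 13.6 kcal/mol in a conductor-like polarizable continuum model of acetonitrile, and the shift is +9.8 kcal/mol. Among the steps counted for the class, 117 in all, a median shift of +9.4 kcal/mol is found, and a span of +6.9 kcal/mol to +11.1 kcal/mol for eight of ten; this step, itself counted, lies within that span. Where a further step of this class comes in, the barrier in the gas phase plus 9.4 kcal/mol serves as the estimate of the one in the conductor-like model of acetonitrile, the margin being 2.5 kcal/mol (so far does the span reach from its median); no error of a continuum model is in that margin, only the spread of the shift. Worked through for this step, 3.8 kcal/mol plus 9.4 kcal/mol equals 13.2 kcal/mol, and the calculation in the conductor-like model of acetonitrile has 13.6 kcal/mol, so that 0.4 kcal/mol lies between the two, inside the margin; the barrier in the gas phase, left as it is, lies 9.8 kcal/mol from the value computed in the conductor-like model of acetonitrile. On the same geometries the more reliable ωB97M-V/def2-TZVP gives this step a gas-phase barrier of 11.1 kcal/mol.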